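Question: for the step `CC[C@@H:8](O)[C:9]#[N:2]>>CC[C@@H:8](O)[N+:2]#[C-:9]`, what do the computed charges and bond orders show at the two ends of the path and at the transition state, and how high is the barrier?

The reactant side as drawn is one molecule, `CC[C@@H:8](O)[C:9]#[N:2]`. Its centre is the stereogenic carbon C8, which carries four different things: an ethyl group, a hydroxyl group, a hydrogen and a cyano group. The cyano group is joined to C8 through its carbon, C9, and C9 is triply bonded to the terminal nitrogen N2. There is no formal charge anywhere in this drawing.

On the product side, `CC[C@@H:8](O)[N+:2]#[C-:9]`, the same two-atom unit is attached the other way round. N2 is now the atom joined to C8 and bears a formal positive charge, while C9 is the terminal atom and bears a formal negative charge. The triple bond between C9 and N2 is drawn on both sides, and the ethyl and hydroxyl groups on C8 are untouched. Two bonds change in this one step: C8-C9 breaks and C8-N2 forms. The cyano group becomes an isocyano group on the same carbon.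

The drawing places formal charges only on the product. What do the three labelled atoms carry along the path?

The IAO charges on the labelled atoms, at B3LYP-D3(BJ)/def2-SVP, in e, each at the reactant end of the path, at the transition state and at the product end: C9 0.10, -0.17, -0.09; C8 0.09, 0.24, 0.20; N2 -0.22, -0.30, -0.14.

Which atoms have changed by the greatest amount at the saddle point? One is the carbon of the two-atom unit, the atom that is letting go of the stereogenic centre: among the labelled atoms C9 has become more negative by 0.27 e on the way to the transition state, more than any other. The other is the stereogenic carbon itself, the one with the hydroxyl and ethyl groups as neighbours: among the labelled atoms C8 has become more positive by 0.15 e on the way to the transition state, more than any other. On the timing along the path, most of the shift in charge on the labelled atoms is done by the transition state.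

The next question concerns the two bonds at C8. How far has each come when the top of the path is reached?

Bond by bond, the Wiberg order (IAO basis, at B3LYP-D3(BJ)/def2-SVP) at the reactant end of the path, then at the transition state, then at the product end: C8-N2 0.03, 0.31, 0.95; C8-C9 1.01, 0.36, 0.03.

Both bonds share the atom C8, one running to the carbon end of the migrating unit and one to its nitrogen end. In the calculation, of the bonds that form or break, C8-C9, which breaks, has come furthest at the transition state, 66% of its change in bond order, and C8-N2, which forms, least, 31%.

What remains is the height of the climb. For this rearrangement the calculation gives a 51.1 kcal/mol barrier in electronic energy above the minimum at the reactant end of the path at ωB97M-V/def2-TZVP//B3LYP-D3(BJ)/def2-SVP in the gas phase.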